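Look at the drawing with me, and read off the groups on the reacting atoms: `C[N+:2](C)(C)[N-:9][C:8](=[O:3])[c:6]1cccnc1>>C[N:2](C)C.c1cnc[c:6]([N:9]=[C:8]=[O:3])c1`. The step drawn here, read from left to right, is a Curtius-type rearrangement of an N-acyl aminimide, the carbon group passing from the acyl carbon to nitrogen as the tertiary amine leaves. What do you find on N2? Three methyl groups and a formal positive charge, with N9 as its fourth partner. And N9? It has a formal negative charge and two neighbours, N2 and the carbonyl carbon C8. C8 bears O3 as its carbonyl oxygen and links N9 to C6. C6 is a carbon of a six-membered pyridine ring, with one ring carbon between it and the ring nitrogen. Which bonds change? N9-N2 breaks, which gives neutral trimethylamine, `CN(C)C`. C6-C8 breaks, and C6-N9 forms, so the ring now stands on N9. C8-N9 rises to a double bond. What stands on the right beside the amine? The pyridyl isocyanate `[O:3]=[C:8]=[N:9][c:6]1cccnc1`, in which C8 bears only N9 and O3. Every barrier here is an electronic energy at B3LYP-D3(BJ)/def2-SVP; the geometries are those optimised in the gas phase, and a solvent model enters by single-point energies on them; a barrier is counted from the reactant at its lowest located minimum. From the gas phase to a conductor-like polarizable continuum model of toluene this step's barrier goes from 36.2 kcal/mol to 38.9 kcal/mol, a shift of +2.7 kcal/mol with the change of medium. In the class as counted, 33 steps, the shift of the barrier has +2.9 kcal/mol as its median and +2.3 kcal/mol to +3.2 kcal/mol as the span of eight in ten; this step is one of the counted; it lies within that span. Turning to a further step of this class, add 2.9 kcal/mol to its barrier in the gas phase to estimate the one in the conductor-like model of toluene, in most cases within 0.6 kcal/mol (so far does the span reach from its median); the margin is on the shift alone, not on how true the continuum model is. Worked through for this step, 36.2 kcal/mol plus 2.9 kcal/mol equals 39.1 kcal/mol, and the calculation in the conductor-like model of toluene has 38.9 kcal/mol, and that leaves 0.2 kcal/mol, inside the margin; had nothing been added, 2.7 kcal/mol would lie between the two.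

How often such an estimate holds was counted on some computed cases of the class; for further cases it may hold less often.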